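`Brc1ccc([C@@H:1]([CH:5]=[CH2:7])[S:9][C:6]#[N:3])cc1>>Brc1ccc(/[CH:1]=[CH:5]/[CH2:7][N:3]=[C:6]=[S:9])cc1`

`C1CCC([C@@H:1]([CH:5]=[CH2:7])[S:9][C:6]#[N:3])C1>>C1CCC(/[CH:1]=[CH:5]/[CH2:7][N:3]=[C:6]=[S:9])C1`

The two reactions shown share their class: either one, taken from left to right as drawn, is a [3,3]-sigmatropic rearrangement of an allylic cyanate or thiocyanate to an isocyanate or isothiocyanate.

The single change between the two structures is the group on C1: a 4-bromophenyl ring in the 4-bromophenyl member and a cyclopentyl ring in the cyclopentyl member. On the left-hand side of each reaction stands an allylic thiocyanate. There C1 bears sulfur S9, which carries the cyano carbon C6 with its nitrogen N3, and C1 also bears the vinyl carbons C5 and C7. On the right-hand side stands an allylic isothiocyanate, in which the terminal carbon C7 bears N3, and the chain from N3 through C6 ends in S9. In both members alike, the right-hand side has the new bond N3-C7, and S9-C1 is gone. C1-C5 rises to a double bond and C5-C7 drops to a single bond. C6-S9 rises to a double bond, and N3-C6, a triple bond on the left-hand side, is a double bond on the right-hand side. The changed group is bonded directly to C1, an atom whose bonds change: on the left-hand side C1 is the carbon bearing S9, and on the right-hand side it is an alkene carbon of C1-C5. In the 4-bromophenyl member, the bromine atom stands on the ring carbon opposite the one bonded to C1.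

The reaction energies compared are electronic ones, from the single level B3LYP-D3(BJ)/def2-SVP; which member has the lower, that is the more negative, reaction energy is said only for differences above 1.0 kcal/mol; both reaction energies are defined alike: the difference between the reactant and the product, each at its lowest located minimum, with the left-hand side subtracted; the same structures, those optimised in the gas phase, are used in both media.

In the gas phase the reaction energy of the 4-bromophenyl member is -17.2 kcal/mol and that of the cyclopentyl member -12.3 kcal/mol; the 4-bromophenyl member's reaction energy is the lower of the two, by 4.9 kcal/mol.

Taken in a conductor-like polarizable continuum model of toluene, the reaction energy is -16.1 kcal/mol in the 4-bromophenyl member's case and -11.1 kcal/mol in the cyclopentyl member's: the 4-bromophenyl member is lower in reaction energy by 5.0 kcal/mol.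

Run the cyclopentyl member's reaction forwards and the 4-bromophenyl member's backwards, on paper: the energy of that exchange is the cyclopentyl member's reaction energy less the 4-bromophenyl member's.

Putting the conductor-like model of toluene in place of the gas phase shifts the 4-bromophenyl member's reaction energy by +1.1 kcal/mol and the cyclopentyl member's by +1.2 kcal/mol; with its sign, the difference is +4.9 kcal/mol before and +5.0 kcal/mol after the change, 0.1 kcal/mol apart.

The count for this class covers 205 pairs built from 147 reactions: this change of medium shifts a reaction energy by 1.5 kcal/mol and the difference within a pair by 0.2 kcal/mol, median sizes; in eight pairs out of ten the difference changes by at most 0.5 kcal/mol; a lower member can be named in the gas phase in 151 pairs: in the conductor-like model of toluene the same member is lower in 143, the other in none, and the call is too close in 8; that count includes this pair.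

For a pair of the class that was not counted, the difference in the gas phase is kept as the estimate in the conductor-like model of toluene, with 0.5 kcal/mol either way covering eight cases out of ten; the ranking is kept in 143 of 151 ranked pairs; for a single reaction energy the median shift is 1.5 kcal/mol, two times the difference's 0.2 kcal/mol or more; whether the continuum model is right in itself, these counts do not say.

The rule, applied to this pair, misses by 0.1 kcal/mol, within the 0.5 kcal/mol allowed; in the gas phase as in the conductor-like model of toluene, the lower reaction energy belongs to the 4-bromophenyl member.

How often such an estimate holds was counted on some computed cases of the class; for further cases it may hold less often.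

The gas-phase reaction energies are better taken from ωB97M-V/def2-TZVP, which on the same geometries gives -7.8 kcal/mol for the 4-bromophenyl member and -4.4 kcal/mol for the cyclopentyl member.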